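Start from the drawings. The dipole `C[C:9](C)=[N+:1]=[N-:6]` has two methyl groups on C9, then N1, then the terminal N6, which carries no substituent at all. The alkene `C[C:4](C)=[CH2:3]` has two methyl groups on C4 and two hydrogens on C3. Both partners have one dimethylated end and one bare end, and that gives two ways of putting them together into a five-membered ring.

On the substituted carbon at nitrogen path, C9-C3 forms and N6-C4 forms, giving `C[C:9]1(C)[CH2:3][C:4](C)(C)[N:6]=[N:1]1`: the two dimethylated carbons sit apart, with the methylene between them. On the substituted carbon at carbon path, C9-C4 forms and N6-C3 forms, giving `C[C:4]1(C)[CH2:3][N:6]=[N:1][C:9]1(C)C`: here the two dimethylated carbons are direct neighbours and the methylene is bonded to nitrogen. In both, C9-N1 drops to a single bond, and the alkene double bond does likewise.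

What would one say from the structures alone? The forecaster reasoned that the frontier orbitals of the dipole would be concentrated on C9 and that those of the alkene would be concentrated on the unsubstituted C3. The forecaster argued that pairing C9 with C3 would therefore be the best electronic match. It reasoned that joining C9 to C4 would push two pairs of methyl groups against each other, while the bare N6 should approach C4 at little penalty. The forecaster expected that the substituted carbon at nitrogen path would have the lower barrier, by a clear margin.

Convention for my own later reference: what follows is electronic energy at ωB97M-V/def2-TZVP on geometries from B3LYP-D3(BJ)/def2-SVP in the gas phase wherever nothing else is named, with each barrier counted from the separated molecules. On the direction, the blind forecast that the substituted carbon at nitrogen path would have the lower barrier holds: the barrier in electronic energy above the separated molecules at ωB97M-V/def2-TZVP//B3LYP-D3(BJ)/def2-SVP in the gas phase on the substituted carbon at nitrogen path, 13.6 kcal/mol, is lower than that on the substituted carbon at carbon path, 18.0 kcal/mol. As for the size of the difference, the blind forecast of 5.0 kcal/mol for the gap by which the substituted carbon at nitrogen path would lie below the other, both barriers taken in electronic energy above the separated molecules at ωB97M-V/def2-TZVP//B3LYP-D3(BJ)/def2-SVP in the gas phase, came out 0.6 kcal/mol too large, which counts as a hit.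

Written as a verdict, the substituted carbon at nitrogen path is favoured over the substituted carbon at carbon path, of the paths computed, and the barrier in electronic energy above the separated molecules at ωB97M-V/def2-TZVP//B3LYP-D3(BJ)/def2-SVP in the gas phase of the substituted carbon at nitrogen path lies 4.4 kcal/mol below that of the substituted carbon at carbon path. On the product side, the reaction energy in electronic energy between the separate, relaxed molecules of the two sides at ωB97M-V/def2-TZVP//B3LYP-D3(BJ)/def2-SVP in the gas phase on the substituted carbon at carbon path, -39.2 kcal/mol, is higher than that on the substituted carbon at nitrogen path, -43.8 kcal/mol.

Now what the two saddle points look like. A note on definitions: the charges are IAO charges and the bond orders are of Wiberg's kind, in the IAO basis, at B3LYP-D3(BJ)/def2-SVP. On position along the path, the transition state is early in both paths. How far have the new bonds come? In the computed bond orders, the mean share of their change in bond order that the two forming bonds have made at the transition state of the substituted carbon at carbon path, 35%, and that at the transition state of the substituted carbon at nitrogen path, 30%, are about the same. For the balance between the two new bonds, the synchronicity at the transition state of the substituted carbon at nitrogen path, 0.90, is smaller than that at the transition state of the substituted carbon at carbon path, 0.99. Within the five-atom ring of reacting atoms, at the transition state of the substituted carbon at carbon path, N6-C3 and C9-C4 are about equally far along.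

Charges at the dipole ends next. At the carbon end, the charge on C9 at the transition state of the substituted carbon at nitrogen path, 0.05 e, is more positive than that at the transition state of the substituted carbon at carbon path, 0.02 e. At the nitrogen end, the charge on N6 at the transition state of the substituted carbon at carbon path, -0.10 e, is more positive than that at the transition state of the substituted carbon at nitrogen path, -0.13 e.

Last check, the barriers at the level of the geometries themselves: the barrier in electronic energy above the separated molecules at B3LYP-D3(BJ)/def2-SVP in the gas phase on the substituted carbon at nitrogen path, 10.5 kcal/mol, is lower than that on the substituted carbon at carbon path, 14.4 kcal/mol.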